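We begin at the reactant end of the path, with two separate molecules on the left-hand side of the board. The whole step is `N#Cc1ccc([C:2]#[N+:9][CH2-:8])cc1.COC(=O)[C:6]#[N:4]>>COC(=O)[C:6]1=[N:4][CH2:8][N:9]=[C:2]1c1ccc(C#N)cc1`. Take the left partner, `N#Cc1ccc([C:2]#[N+:9][CH2-:8])cc1`, and walk along its chain. C2 carries a benzene ring and a triple bond to N9. N9 bears a formal positive charge, and its other neighbour is the methylene end C8, which bears a formal negative charge. The benzene ring also holds a cyano group, and that group is drawn unchanged on both sides of the arrow. The other partner is `COC(=O)[C:6]#[N:4]`, where C6 carries the ester group and a triple bond to N4. The step drawn here, read from left to right, is a 1,3-dipolar cycloaddition of a nitrile ylide to a cyano group.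

Now the right-hand side, `COC(=O)[C:6]1=[N:4][CH2:8][N:9]=[C:2]1c1ccc(C#N)cc1`. This molecule holds a five-membered ring. Going round it, we meet C6, N4, C8, N9 and C2, and then we are back at C6. Two new bonds form: C2-C6 joins the carbon bearing the benzene ring to the carbon bearing the ester group, and C8-N4 joins the methylene end to the nitrogen of the other partner. C6-N4 and C2-N9 are each drawn triple on the left and double on the right. C8 now stands between two nitrogens, N4 and N9.

Those are the structures, and the rest of our questions go to the calculation. To keep the bookkeeping plain, energies are given in electronic energy at B3LYP-D3(BJ)/def2-SVP in the gas phase and a barrier is counted from the complex of the two partners, unless something else is named. Alongside that, the bond orders are of Wiberg's kind, in the IAO basis.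

On the board we mark C2 and C6, then C8 and N4, and in the calculation at 3% of the stretch of the path in which the bonds change, the electronic energy at B3LYP-D3(BJ)/def2-SVP in the gas phase is 3.0 kcal/mol above the complex of the two partners, with C2-C6 at 2.57 Å (bond order 0.08), C8-N4 at 2.72 Å (0.07).

Where does the transition state lie? The transition state is reached at 35% of the stretch of the path in which the bonds change.

And how far have the two forming bonds come at that saddle point? At the transition state the two forming bonds stand, on average, at 22% of their change in bond order; under 40% counts as early and over 60% as late, so it is early; the per cent of the stretch measures something else, the place on the way.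

How high does the saddle point stand? The calculation gives a 6.5 kcal/mol barrier above the complex of the two partners, in electronic energy at B3LYP-D3(BJ)/def2-SVP in the gas phase. Right beside it we write a 7.3 kcal/mol barrier above the complex of the two partners, in electronic energy at ωB97M-V/def2-TZVP//B3LYP-D3(BJ)/def2-SVP in the gas phase.

The path has a single stage.

We keep our eyes on C2, C6, C8 and N4, and at 98% of the stretch of the path in which the bonds change, the electronic energy at B3LYP-D3(BJ)/def2-SVP in the gas phase is 45.5 kcal/mol below the complex of the two partners, with C2-C6 at 1.59 Å (bond order 0.96), C8-N4 at 1.53 Å (0.97).

The path goes on beyond the point at 98% of that stretch: the energy there is still 10.5 kcal/mol above the minimum at the product end of the path. The step as a whole has a reaction energy of -56.0 kcal/mol between the minima at the two ends of the path, in electronic energy at B3LYP-D3(BJ)/def2-SVP in the gas phase.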